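`[H]/N=[C:4](\[CH:1]=O)[C:9]1=[CH:8]C1`

Four atoms, C1, C4, C9 and C8, make up the ring of reacting atoms at the saddle point of `[H]/N=[C:4](\[CH:1]=O)[C:9]1=[CH:8]C1>>N=[C:4]=[C:9]1C[CH:8]1[CH:1]=O`. In the reactant `[H]/N=[C:4](\[CH:1]=O)[C:9]1=[CH:8]C1` the aldehyde carbon C1 is bonded to the imine carbon C4, and C4 in turn carries the three-membered carbocycle through C9, which is drawn with a double bond to C8. In the product `N=[C:4]=[C:9]1C[CH:8]1[CH:1]=O` the aldehyde group stands on C8. The drawn structures thus fix what has to happen: C4-C1 breaks and C1-C8 forms, C9-C8 drops to a single bond, and C4-C9 rises to a double bond, so that nitrogen, C4 and C9 end as a cumulated chain attached to the small carbocycle. The aldehyde group migrates across the C4-C9-C8 unit in the same step.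

The saddle point and the minima on both sides of it were optimised at B3LYP-D3(BJ)/def2-SVP in the gas phase; every other level treated below is a single point on those structures. Two questions are open for this case. How high is the barrier for moving an aldehyde carbon through such a small ring of reacting atoms? And by how much does that number differ when the geometry's own level is exchanged for another one?

A convention is needed before any energy is quoted: what follows is electronic energy at B3LYP-D3(BJ)/def2-SVP in the gas phase wherever nothing else is named, with each barrier counted from the minimum at the reactant end of the path.

The shifts come before the barriers, in the order of the levels' names. With the dispersion term left off, set against B3LYP-D3(BJ)/def2-SVP, B3LYP/def2-SVP//B3LYP-D3(BJ)/def2-SVP moves the barrier, counted from the minimum at the reactant end of the path, by 0.2 kcal/mol, which counts as about the same, both in electronic energy in the gas phase. For the next level, set against B3LYP-D3(BJ)/def2-SVP, M06-2X/def2-TZVP//B3LYP-D3(BJ)/def2-SVP moves the barrier, counted from the minimum at the reactant end of the path, by 1.0 kcal/mol, which counts as about the same, both in electronic energy in the gas phase. For the remaining one, set against B3LYP-D3(BJ)/def2-SVP, ωB97M-V/def2-TZVP//B3LYP-D3(BJ)/def2-SVP raises the barrier, counted from the minimum at the reactant end of the path, by 1.1 kcal/mol, both in electronic energy in the gas phase.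

The barriers themselves can now be set side by side in the same order: with the saddle point and the minima on both sides kept as optimised at B3LYP-D3(BJ)/def2-SVP, the barrier in electronic energy above the minimum at the reactant end of the path in the gas phase comes to 55.2 kcal/mol at B3LYP-D3(BJ)/def2-SVP, 55.5 kcal/mol at B3LYP/def2-SVP, 54.3 kcal/mol at M06-2X/def2-TZVP and 56.3 kcal/mol at ωB97M-V/def2-TZVP.

What remains is the energy balance between the two ends of the path. The geometry's own level yields a -13.8 kcal/mol reaction energy in electronic energy between the minima at the two ends of the path at B3LYP-D3(BJ)/def2-SVP in the gas phase. The single points then give a -14.1 kcal/mol reaction energy in electronic energy between the minima at the two ends of the path at B3LYP/def2-SVP//B3LYP-D3(BJ)/def2-SVP in the gas phase, a -14.4 kcal/mol reaction energy in electronic energy between the minima at the two ends of the path at M06-2X/def2-TZVP//B3LYP-D3(BJ)/def2-SVP in the gas phase and a -13.1 kcal/mol reaction energy in electronic energy between the minima at the two ends of the path at ωB97M-V/def2-TZVP//B3LYP-D3(BJ)/def2-SVP in the gas phase.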